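The groups on and next to the reacting atoms can be read off the reaction as drawn: `COC(=O)[CH:9]=[N+:7]=[N-:8].CC[C:5]#[C:2]C>>CC[C:5]1=[C:2](C)[C@@H:9](C(=O)OC)[N:7]=[N:8]1`. As drawn, from left to right, this step is a 1,3-dipolar cycloaddition of a diazo compound to an alkyne. In the diazo compound, C9 carries one hydrogen and a methyl ester group, whose carbonyl carbon is bonded directly to C9. N7 stands between C9 and N8, with a formal positive charge on N7 and a formal negative charge on the terminal N8. The alkyne is an open chain of five carbons with its triple bond between C2 and C5. C2 bears a methyl group and C5 an ethyl group. Two bonds form: C9-C2 joins the ester-bearing carbon to the methyl-bearing alkyne carbon, and N8-C5 joins the terminal nitrogen to the ethyl-bearing one. C9-N7 drops to a single bond, and C2-C5, triple in the alkyne, is a double bond in the product. The product is an uncharged ring of five atoms, in the order C9, N7, N8, C5, C2. Its C9 has four different partners and is drawn with one defined configuration. As its zero a barrier has the separated molecules; barriers are told in electronic energy, at B3LYP-D3(BJ)/def2-SVP; nothing was optimised in a solvent model: the gas-phase geometries are kept, and the energy in such a model is computed on them as they are. In the gas phase this step's barrier is 17.0 kcal/mol; in a conductor-like polarizable continuum model of toluene it is 18.3 kcal/mol, a shift of +1.3 kcal/mol with the change of medium. Across the 739 steps counted in this class, the median of the shifts is +1.0 kcal/mol, and +0.1 kcal/mol to +1.7 kcal/mol is the span of eight in ten; this step belongs to those counted and lies within that span. For a further step that belongs to this class, the class's rule gives that step's barrier in the conductor-like model of toluene as the one in the gas phase plus 1.0 kcal/mol, plus or minus 0.9 kcal/mol (so far does the span reach from its median); the margin takes up the spread of the shift: how near a continuum model comes to a real solvent is another matter; with 0.9 kcal/mol of margin on 1.0 kcal/mol, eight cases of ten share the sign of the shift, while its size runs from +0.1 kcal/mol to +1.7 kcal/mol: which way is settled, how far is not. Taking this step as the case, 17.0 kcal/mol plus 1.0 kcal/mol is 18.0 kcal/mol; the barrier computed in the conductor-like model of toluene is 18.3 kcal/mol, a distance of 0.3 kcal/mol, inside the margin; without the 1.0 kcal/mol of the rule the gap is 1.3 kcal/mol.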